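Start with what sits around the reacting atoms in `COC(=O)[C:5](/[CH:7]=[N:9]/C1CCCC1)=[N+:4]=[N-:6]>>COC(=O)[c:5]1[cH:7][n:9](C2CCCC2)[n:6][n:4]1`. C5 carries the ester group and the diazo unit, with N4 bonded to C5 and N6 as the terminal nitrogen. C5 is also bonded to C7, the imine carbon, and N9 carries the cyclopentyl group. Which bond has to form? You can read it off the drawing: N9-N6 forms, and the drawing shows no bond breaking. The product has a ring of five atoms, and the ester group stays on it. As drawn, from left to right, this step is a ring closure of an alpha-diazoimine to a 1,2,3-triazole.

What would you expect from the structures alone? The forecaster reasoned that the lone pair of N9 would attack N6. It thought the two atoms would already be held close. It judged that the polarized diazo end would make the approach not strongly repulsive. Twisting the imine and bending the diazo unit should add some extra cost. And the reaction energy? The forecaster argued that forming the aromatic ring from the high-energy diazo group should drive the step downhill. It reasoned that the ester group would temper this by stabilizing the diazo carbon in the reactant.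

How high is the climb, then? The level is ωB97M-V/def2-TZVP//B3LYP-D3(BJ)/def2-SVP in the gas phase and the energies are given in electronic energy, unless something else is named; a barrier is counted from the reactant at its lowest located minimum. For this closure the calculation gives a barrier of 9.0 kcal/mol in electronic energy above the reactant at its lowest located minimum at ωB97M-V/def2-TZVP//B3LYP-D3(BJ)/def2-SVP in the gas phase. The blind forecast of 13.0 kcal/mol for the barrier in electronic energy above the reactant at its lowest located minimum at ωB97M-V/def2-TZVP//B3LYP-D3(BJ)/def2-SVP in the gas phase was 4.0 kcal/mol too high.

Now walk through the kinds of energy. Zero-point energy is the vibrational energy that a molecule keeps even at absolute zero. Include it and you have a barrier of 8.8 kcal/mol in electronic energy with zero-point energy above the reactant at its lowest located minimum at ωB97M-V/def2-TZVP//B3LYP-D3(BJ)/def2-SVP in the gas phase. Enthalpy comes next, with a barrier of 8.2 kcal/mol in enthalpy above the reactant at its lowest located minimum at ωB97M-V/def2-TZVP//B3LYP-D3(BJ)/def2-SVP in the gas phase. Then you meet a barrier of 10.0 kcal/mol in free energy (harmonic, 1 atm) above the reactant at its lowest located minimum at ωB97M-V/def2-TZVP//B3LYP-D3(BJ)/def2-SVP in the gas phase. The treatment of the low modes gives a barrier of 9.6 kcal/mol in free energy (low modes after Grimme, 1 atm) above the reactant at its lowest located minimum at ωB97M-V/def2-TZVP//B3LYP-D3(BJ)/def2-SVP in the gas phase. What about the standard state? The two free energies then stand at a barrier of 10.0 kcal/mol in free energy (harmonic, 1 M) above the reactant at its lowest located minimum at ωB97M-V/def2-TZVP//B3LYP-D3(BJ)/def2-SVP in the gas phase and a barrier of 9.6 kcal/mol in free energy (low modes after Grimme, 1 M) above the reactant at its lowest located minimum at ωB97M-V/def2-TZVP//B3LYP-D3(BJ)/def2-SVP in the gas phase.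

Where does the count start? The minimum at the reactant end of the path is a starting point of its own, and there you find a barrier of 9.0 kcal/mol in electronic energy above the minimum at the reactant end of the path at ωB97M-V/def2-TZVP//B3LYP-D3(BJ)/def2-SVP in the gas phase.

Where does the step lead? The path ends with a -22.0 kcal/mol reaction energy in electronic energy between the minima at the two ends of the path at ωB97M-V/def2-TZVP//B3LYP-D3(BJ)/def2-SVP in the gas phase. A second level gives a -18.0 kcal/mol reaction energy in electronic energy between the minima at the two ends of the path at B3LYP-D3(BJ)/def2-SVP in the gas phase. The relaxed molecules show a -22.0 kcal/mol reaction energy in electronic energy between the separate, relaxed molecules of the two sides at ωB97M-V/def2-TZVP//B3LYP-D3(BJ)/def2-SVP in the gas phase. The blind forecast of -22.0 kcal/mol for the reaction energy in electronic energy between the separate, relaxed molecules of the two sides at ωB97M-V/def2-TZVP//B3LYP-D3(BJ)/def2-SVP in the gas phase was exactly right, which counts as a hit.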